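Look at the reactant `N#[C:5][CH2:6][CH2:9][O:3]O` before anything else. A cyano group sits at one end, and its carbon is C5. C5 is bonded to the methylene carbon C6, C6 to the methylene carbon C9, and C9 to the oxygen O3. O3 in turn carries a hydroxyl oxygen, which makes this end a hydroperoxide. The products are `[CH2:6]=[CH2:9]` and `N#[C:5][O:3]O`. What has to happen? O3-C5 forms, C6-C5 breaks and C9-O3 breaks, while C9-C6 rises to a double bond. At the transition state the reacting atoms form a ring of four atoms.

What would you say from the structures alone? A forecaster who saw no number tried it. The forecaster reasoned that a ring this small gives the migrating carbon poor overlap with the atom it leaves and the atom it joins, so it expected a demanding climb and put a value on it. The forecaster thought that the cyano carbon could take up electron density like a departing cyanide. It reasoned that O3 would be a weak nucleophile because of the hydroxyl oxygen next to it. The forecaster therefore expected C6-C5 to stretch before O3-C5 tightens, and it expected C9-O3 to let go only afterwards. The forecaster judged that making and breaking at C5 should roughly compensate, so it expected a central transition state. It pictured the path as two stages, a migration that would be followed by a fragmentation.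

Now walk the path with me. Two conventions come up front, and you need them only once: barriers are counted from the minimum at the reactant end of the path; unless something else is named they are given in electronic energy, in the gas phase, at B3LYP-D3(BJ)/def2-SVP; charges are IAO charges and bond orders are Wiberg bond orders in the IAO basis.

Where do the four ring atoms stand at the start of the bond changes? In the calculation, at 1% of the stretch of the path in which the bonds change the electronic energy at B3LYP-D3(BJ)/def2-SVP in the gas phase is 37.9 kcal/mol above the minimum at the reactant end of the path, with O3-C5 at 2.00 Å (bond order 0.10), C6-C5 at 1.49 Å (1.02), C9-O3 at 1.46 Å (0.93). Keep your eye on those three contacts as you move on.

How high is the top? The saddle point corresponds to a 75.8 kcal/mol barrier in electronic energy above the minimum at the reactant end of the path at B3LYP-D3(BJ)/def2-SVP in the gas phase. Single-point energies on the same geometries give an 84.2 kcal/mol barrier in electronic energy above the minimum at the reactant end of the path at ωB97M-V/def2-TZVP//B3LYP-D3(BJ)/def2-SVP in the gas phase. On the height, then, the blind forecast of 55.0 kcal/mol for the barrier in electronic energy above the minimum at the reactant end of the path at B3LYP-D3(BJ)/def2-SVP in the gas phase lies 20.8 kcal/mol under the calculated value.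

And where on the way does that top lie? The computed path says that the transition state lies at 54% of the stretch of the path in which the bonds change. The blind forecast that the transition state would be central holds: judged by how far the bond changes have come, the transition state is central.

Next ask how the two bonds at O3 behave relative to each other. According to the bond orders, along the path O3-C5 and C9-O3 change together. For the bond from the cyano carbon to its old neighbour, along the path C6-C5 lags behind C9-O3. The blind forecast that C9-O3 would let go last therefore does not hold. As to the sequence at C5, the blind forecast that C6-C5 would change before O3-C5 along the path stays open: the calculation does not settle it. Regarding the number of stages, the forecast that the path would run in two stages does not hold: along the path the bonds change in one stage.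

Finally, look at the same three contacts at the product end of the stretch, where ethylene and the new peroxide are separating: at 99% of the stretch of the path in which the bonds change the electronic energy at B3LYP-D3(BJ)/def2-SVP in the gas phase is 52.2 kcal/mol above the minimum at the reactant end of the path, with O3-C5 at 1.32 Å (bond order 1.12), C6-C5 at 2.36 Å (0.08), C9-O3 at 2.34 Å (0.04).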